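Study notes on one pair of reactions. The cyclopropyl member: `C/[CH:3]=[CH:5]/[CH2:6][B-:1](F)(F)[N+:7](C1CC1)=[CH2:4]>>C[C@H:3]([CH2:4][N:7](C1CC1)[B:1](F)F)[CH:5]=[CH2:6]`. The methoxymethyl member: `COC[N+:7](=[CH2:4])[B-:1](F)(F)[CH2:6]/[CH:5]=[CH:3]/C>>COC[N:7]([CH2:4][C@@H:3](C)[CH:5]=[CH2:6])[B:1](F)F`. Taken from left to right as drawn, each of the two reactions is a transfer of the allyl group from boron to the imine carbon within the adduct of an allylborane with an imine, over a ring of six, giving an aminoborane.

Same in both members: the reacting core and its labels. The left-hand side is one molecule. B1 carries two fluorines and a chain running C6, C5, C3 and ending in a methyl group, with the double bond between C5 and C3. B1 is also bonded to N7, and N7 is double-bonded to the methylene carbon C4. N7 has a formal plus charge and B1 a formal minus charge. The right-hand side is again one molecule, now with no formal charges. C3 bears the methyl group, C4 and C5, and C6 is a terminal methylene on C5.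

Told once for both members: C3-C4 forms and C6-B1 breaks. C5-C6 rises to a double bond. C3-C5 drops to a single bond, and N7-C4 drops to a single bond.

The one changed group stands on N7 on each side, directly on an atom whose bonds change. The cyclopropyl member has a ring of three carbons, bonded to N7 through one of them. The methoxymethyl member has a methylene carbon on N7, and that carbon bears an oxygen with a methyl group.

The level B3LYP-D3(BJ)/def2-SVP and electronic energy are common to the four reaction energies; the structures of reactants and products were optimised once, in the gas phase, and both media use them; two reaction energies within 1.0 kcal/mol of each other are too close to call; otherwise the more negative one is named as the lower; either member's reaction energy is a difference between the reactant and the product, each at its lowest located minimum: right-hand side less left-hand side. Taken in the gas phase, the reaction energy is -23.2 kcal/mol in the cyclopropyl member's case and -27.5 kcal/mol in the methoxymethyl member's; the two differ by 4.3 kcal/mol, with the methoxymethyl member the lower. In a conductor-like polarizable continuum model of toluene the reaction energy of the cyclopropyl member is -20.0 kcal/mol and that of the methoxymethyl member -24.5 kcal/mol: a difference of 4.5 kcal/mol, and the methoxymethyl member lies lower. Subtracting the cyclopropyl member's reaction energy from the methoxymethyl member's gives the energy of a formal exchange: the methoxymethyl member's reaction forwards, the cyclopropyl member's backwards. The cyclopropyl member's reaction energy shifts by +3.2 kcal/mol between the gas phase and the conductor-like model of toluene; the methoxymethyl member's shifts by +3.0 kcal/mol; that takes the difference from -4.3 kcal/mol to -4.5 kcal/mol: a change of 0.2 kcal/mol. In this class, where 182 pairs of 134 reactions are counted, the median sizes are 3.0 kcal/mol for the shift of a reaction energy and 0.3 kcal/mol for the change of a difference; in eight pairs out of ten the change stays at 0.6 kcal/mol or less; of 102 pairs with a lower member in the gas phase, that member is still the lower in the conductor-like model of toluene in 95, the other one in none, and the call is too close in 7; the pairs counted for the class include this pair. In the case of one more pair from this class, the difference in the gas phase is kept as the estimate in the conductor-like model of toluene, with 0.6 kcal/mol either way covering eight cases out of ten; the ranking is kept in 95 of 102 ranked pairs; one reaction energy alone shifts by 3.0 kcal/mol in the median, at least double the 0.3 kcal/mol of a difference; agreement between the two settings is counted; the accuracy of the continuum model is a separate matter. Carried over unchanged, this pair's difference would be off by 0.2 kcal/mol, within the 0.6 kcal/mol allowed; the ranking is the same both times: the methoxymethyl member lies lower in the gas phase and in the conductor-like model of toluene.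

How often such an estimate holds was counted on some computed cases of the class; for further cases it may hold less often.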